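Read as drawn, the step is `C[C:1](=[O:7])[CH:5](O)[C:8](N)=O>>C/[C:1]([O:7][C:8](N)=O)=[CH:5]\O`. By its class are meant the steps of two public data sets, computed anew, that share its pattern of bonds formed, broken and changed in order between the same elements.

The reactant is an open chain of four carbons that bears three oxygen functions. C1 is a ketone carbon: it carries a methyl group, the doubly bound O7 and C5. C5, the next carbon along the chain, carries one hydrogen, a hydroxyl group, C1 and C8. C8 is the carbonyl carbon of a primary amide, with an amino group, a doubly bound oxygen of its own and C5 as its one carbon neighbour. The reacting atoms are therefore C1, C5, C8 and O7, and they lie in sequence along the bonds of the reactant, from O7 through C1 and C5 to C8.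

Reactant and product are isomers, and the step transfers the carbamoyl unit, which is C8 with its amino group and its oxygen, from a carbon to an oxygen. C8-C5 breaks and C8-O7 forms. C1-O7 drops to a single bond, and C1-C5 rises to a double bond. No bond to hydrogen changes in this step, and the methyl group, the hydroxyl group and the amino group keep their places on the atoms that carried them. At the saddle point, the reacting atoms form a ring of four atoms. The product is an enol carbamate: O7 now bridges C1 and C8, and C5 bears its hydrogen and its hydroxyl group on the new double bond.

Both barriers are electronic energies in the gas phase, counted from the minimum at the reactant end of the path, on geometries from B3LYP-D3(BJ)/def2-SVP. -1.2 kcal/mol: by so much this step's barrier moves from M06-2X/def2-TZVP, 74.4 kcal/mol, to ωB97M-V/def2-TZVP, 73.2 kcal/mol. Eight of ten of the 241 steps of its class computed alike show a move between -1.3 kcal/mol and +0.7 kcal/mol, with a median of -0.4 kcal/mol: this step lies inside that span. Between M06-2X/def2-TZVP and ωB97M-V/def2-TZVP the class's median move is small, -0.4 kcal/mol: on a next step of this class computed alike it is the allowance that counts: 1.1 kcal/mol around the barrier at M06-2X/def2-TZVP with the median added, as in eight of ten or more of these steps. For this step the sum is 74.0 kcal/mol and the barrier at ωB97M-V/def2-TZVP 73.2 kcal/mol: 0.8 kcal/mol apart, within the allowance; without the median added the miss is 1.2 kcal/mol; this step is itself among the 241 steps counted.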